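Student: How does the ring of this molecule come open, and how high is the climb?

Tutor: Let us take it slowly and start at the reactant end of the path, where every bond still stands as drawn on the left. The reaction as drawn is `FC(F)[C@@H:5]1[CH:1]=[N:7][CH2:3]1>>FC(F)/[CH:5]=[CH:1]\[N:7]=[CH2:3]`. Read the left side atom by atom. C5, C1, N7 and C3 make up a four-membered ring. C1 and N7 share the ring's double bond, C3 is the ring's methylene carbon, and C5 carries one hydrogen and the difluoromethyl group. Now read the right side. The ring is gone, and the same four atoms form an open chain in the sequence C5, C1, N7, C3, with a double bond at each end of it. The difluoromethyl group stands on C5 on both sides, and its own bonds stay as they are. Put the two drawings side by side and the changes can be read off. C5-C3 breaks. C5-C1 rises to a double bond, N7-C3 rises to a double bond, and C1-N7 drops to a single bond.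

As drawn, from left to right, this step is a four-electron ring opening of a 1-azetine.

The drawings name the bonds; the height of the climb and the place of the saddle point come from the calculation. Two conventions, then. Barriers are counted from the minimum at the reactant end of the path; unless something else is named they are given in electronic energy, in the gas phase, at B3LYP-D3(BJ)/def2-SVP. In the same way, by bond order is meant the Wiberg bond order in the IAO basis, by charge the IAO charge.

The bond to watch is C5-C3, which joins the ring carbon bearing the difluoromethyl group to the ring's methylene carbon. 6% into the stretch of the path in which the bonds change, the electronic energy at B3LYP-D3(BJ)/def2-SVP in the gas phase stands at 13.8 kcal/mol above the minimum at the reactant end of the path; C5-C3 is 1.75 Å long (bond order 0.91).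

Where does the transition state lie? The transition state lies at 45% of the stretch of the path in which the bonds change, and judged by how far the bond changes have come, the transition state is central.

How high is the saddle point? The calculation gives a barrier of 34.6 kcal/mol in electronic energy above the minimum at the reactant end of the path at B3LYP-D3(BJ)/def2-SVP in the gas phase. Beside it stands a barrier of 37.2 kcal/mol in electronic energy above the minimum at the reactant end of the path at ωB97M-V/def2-TZVP//B3LYP-D3(BJ)/def2-SVP in the gas phase.

And at what point on the path has C5-C3 gone through the middle of its change? C5-C3 is half changed at 48% of the stretch of the path in which the bonds change.

In how many stages do the bonds change? Along the path the bonds change in one stage.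

Look again at C5-C3, now past the saddle point. 98% into the stretch of the path in which the bonds change, the electronic energy at B3LYP-D3(BJ)/def2-SVP in the gas phase stands at 9.9 kcal/mol above the minimum at the reactant end of the path; C5-C3 is 2.58 Å long (bond order 0.12). The point at 98% of that stretch is not the path's end: its energy stands 15.8 kcal/mol above the minimum at the product end of the path. Overall the calculation finds a reaction energy in electronic energy between the minima at the two ends of the path at B3LYP-D3(BJ)/def2-SVP in the gas phase that comes to -5.9 kcal/mol.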